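Of the four ways in which `C=CC(=C)CC` can close a ring with `C=C[N+](=O)[O-]`, which one has the lowest barrier?

Start with what you can read off the drawings. The diene `CC[C:2]([CH:4]=[CH2:1])=[CH2:5]` has its two ends at C1 and C5; C2 carries the ethyl group, and C4 sits between C2 and C1. Nitroethene, `O=[N+]([O-])[CH:9]=[CH2:6]`, offers you C6, a methylene end, and C9, the carbon with the nitro group.

What can these atoms do? Each end of the diene has to find one carbon of nitroethene, and there are two ways to pair them. Pair C1 with C9 and C5 with C6, and you are on the para line: `CC[C:2]([CH:4]=[CH2:1])=[CH2:5].O=[N+]([O-])[CH:9]=[CH2:6]>>CC[C:2]1=[CH:4][CH2:1][C@@H:9]([N+](=O)[O-])[CH2:6][CH2:5]1`. Pair C1 with C6 and C5 with C9, and you are on the meta line: `CC[C:2]([CH:4]=[CH2:1])=[CH2:5].O=[N+]([O-])[CH:9]=[CH2:6]>>CC[C:2]1=[CH:4][CH2:1][CH2:6][C@H:9]([N+](=O)[O-])[CH2:5]1`. Either way two new bonds form, and the reacting atoms make a ring of six atoms at the transition state. In the same step C4-C2 rises to a double bond, C1-C4 drops to a single bond, C2-C5 drops to a single bond, and C6-C9 drops to a single bond.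

How do you tell the products apart? Walk around the ring of `CC[C:2]1=[CH:4][CH2:1][C@@H:9]([N+](=O)[O-])[CH2:6][CH2:5]1`: from C2 you pass C4 and C1 and reach C9, so the nitro carbon sits across the ring from the ethyl carbon. In `CC[C:2]1=[CH:4][CH2:1][CH2:6][C@H:9]([N+](=O)[O-])[CH2:5]1` you go from C2 through C5 straight to C9, so one atom stands between them. The exo meta path is drawn ending at `CC[C:2]1=[CH:4][CH2:1][CH2:6][C@@H:9]([N+](=O)[O-])[CH2:5]1`, with the opposite configuration at C9. These meta drawings are mirror images, and the hand drawn is arbitrary: each path gives both enantiomers.

Each line comes in two versions, endo and exo, and that gives you four paths: endo para, exo para, endo meta and exo meta. Two questions stand open. Does the pairing of the ends matter to the barrier? Does the name endo or exo matter?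

Before we walk the paths, one convention: by bond order is meant the Wiberg bond order in the IAO basis, by charge the IAO charge, at B3LYP-D3(BJ)/def2-SVP.

Take the endo para path. What do the two new bonds look like at its saddle point? The optimised structure has C1-C9 at 2.48 Å and C5-C6 at 2.14 Å at the transition state of the endo para path. And how high does that saddle point stand? The level is ωB97M-V/def2-TZVP//B3LYP-D3(BJ)/def2-SVP in the gas phase and the energies are given in electronic energy, unless something else is named; a barrier is counted from the separated molecules. The endo para path then has a 14.2 kcal/mol barrier in electronic energy above the separated molecules at ωB97M-V/def2-TZVP//B3LYP-D3(BJ)/def2-SVP in the gas phase on the endo para path.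

The exo para path pairs the same atoms. Its saddle point shows C1-C9 at 2.49 Å and C5-C6 at 2.10 Å at the transition state of the exo para path. This path comes to a 15.2 kcal/mol barrier in electronic energy above the separated molecules at ωB97M-V/def2-TZVP//B3LYP-D3(BJ)/def2-SVP in the gas phase on the exo para path.

Now cross to the meta line, where C1 meets C6 and C5 meets C9. On the endo meta path the computed structure has C1-C6 at 2.14 Å and C5-C9 at 2.43 Å at the transition state of the endo meta path. That path shows a 14.3 kcal/mol barrier in electronic energy above the separated molecules at ωB97M-V/def2-TZVP//B3LYP-D3(BJ)/def2-SVP in the gas phase on the endo meta path. That leaves the exo meta path, with C1-C6 at 2.12 Å and C5-C9 at 2.44 Å at the transition state of the exo meta path. Here the calculation arrives at a 15.8 kcal/mol barrier in electronic energy above the separated molecules at ωB97M-V/def2-TZVP//B3LYP-D3(BJ)/def2-SVP in the gas phase on the exo meta path.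

Now set the barriers side by side, starting with the endo pair: the barrier in electronic energy above the separated molecules at ωB97M-V/def2-TZVP//B3LYP-D3(BJ)/def2-SVP in the gas phase of the endo para path and that of the endo meta path lie 0.1 kcal/mol apart, which counts as about the same. The endo para path and the endo meta path lie too close to name a winner. And the exo pair? The barrier in electronic energy above the separated molecules at ωB97M-V/def2-TZVP//B3LYP-D3(BJ)/def2-SVP in the gas phase on the exo para path, 15.2 kcal/mol, and that on the exo meta path, 15.8 kcal/mol, are about the same. What does the name do on each line? On the para line, the barrier in electronic energy above the separated molecules at ωB97M-V/def2-TZVP//B3LYP-D3(BJ)/def2-SVP in the gas phase of the endo para path and that of the exo para path lie 0.9 kcal/mol apart, which counts as about the same. On the meta line, the barrier in electronic energy above the separated molecules at ωB97M-V/def2-TZVP//B3LYP-D3(BJ)/def2-SVP in the gas phase on the exo meta path, 15.8 kcal/mol, is higher than that on the endo meta path, 14.3 kcal/mol. Now go corner to corner: going from the exo meta path to the endo para path lowers the barrier in electronic energy above the separated molecules at ωB97M-V/def2-TZVP//B3LYP-D3(BJ)/def2-SVP in the gas phase by 1.6 kcal/mol, from 15.8 kcal/mol to 14.2 kcal/mol. All four paths span a range of 1.6 kcal/mol between the lowest and the highest value of the barrier in electronic energy above the separated molecules at ωB97M-V/def2-TZVP//B3LYP-D3(BJ)/def2-SVP in the gas phase in the series.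

What about the saddle points themselves? Which of the two new bonds has come further? On the para line, at the transition state of the endo para path, C1-C9 is less advanced than C5-C6, and C5-C6 is further along than C1-C9 at the transition state of the exo para path. On the meta line, at the transition state of the endo meta path, C1-C6 is further along than C5-C9. C1-C6 at the transition state of the exo meta path, 2.12 Å, is shorter than C5-C9, 2.44 Å.

How far along the path do these saddle points lie? The transition state is early in all four paths.

What charge does the nitro carbon carry at each of them? The para paths show C9 with a charge of -0.12 e at the transition state of the endo para path and C9 with a charge of -0.13 e at the transition state of the exo para path. The meta paths show C9 with a charge of -0.11 e at the transition state of the endo meta path and C9 with a charge of -0.12 e at the transition state of the exo meta path.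

Finally, what about the products you walked around at the start? In rising order of the reaction energy in electronic energy between the separate, relaxed molecules of the two sides at ωB97M-V/def2-TZVP//B3LYP-D3(BJ)/def2-SVP in the gas phase: the exo meta path, -52.0 kcal/mol, and the exo para path, -51.9 kcal/mol, and the endo meta path, -51.5 kcal/mol, and the endo para path, -51.5 kcal/mol, about the same. The gap between the exo meta and endo meta products, like that on the para line, can only come from the conformers computed.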